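Question: how high is the barrier of this one saddle point at each level of theory available for it, and what is the reaction energy at each?

The diene `F/[CH:6]=[CH:3]/[CH:1]=[CH2:9]` carries a fluorine atom on C6, at one end of the diene unit, and its other end, C9, is a methylene end. Its partner `C1CC([CH:2]=[O:5])C1` is an aldehyde: C2 bears the cyclobutyl ring and is double-bonded to O5. The product drawn is `F[C@H:6]1[CH:3]=[CH:1][CH2:9][O:5][C@H:2]1C1CCC1`, a six-membered ring that holds O5, with the fluorine on C6 and the cyclobutyl ring on the neighbouring C2. The step drawn here, read from left to right, is a hetero-Diels-Alder reaction of a diene with a heterodienophile. C6-C2 and C9-O5 are the two new bonds. C2-O5 drops to a single bond, as do C6-C3 and C1-C9, and C3-C1 rises to a double bond. At the saddle point the reacting atoms form a ring of six atoms, and its shape is endo, with the cyclobutyl group as the reference group.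

The saddle point and the minima on both sides were optimised at B3LYP-D3(BJ)/def2-SVP; every other level is a single point on those structures. What does going to each other level do to the barrier? And what barrier stands at each level?

The level is B3LYP-D3(BJ)/def2-SVP in the gas phase, the energies are given in electronic energy and a barrier is counted from the separated molecules, unless something else is named. At B3LYP-D3(BJ)/def2-SVP, in electronic energy, the D3(BJ) dispersion term lowers the barrier, counted from the separated molecules, by 8.5 kcal/mol. Turning to the basis set, with the functional kept, with B3LYP-D3(BJ)/def2-SVP as the reference, B3LYP-D3(BJ)/def2-TZVP//B3LYP-D3(BJ)/def2-SVP gives a barrier, counted from the separated molecules, that is 4.6 kcal/mol higher, in electronic energy in the gas phase. Another functional with another basis set is next: with B3LYP-D3(BJ)/def2-SVP as the reference, M06-2X/6-31G(d)//B3LYP-D3(BJ)/def2-SVP gives a barrier, counted from the separated molecules, that is 1.4 kcal/mol higher, in electronic energy in the gas phase. The last single point brings another functional again: with B3LYP-D3(BJ)/def2-SVP as the reference, PBE0-D3(BJ)/def2-TZVP//B3LYP-D3(BJ)/def2-SVP gives a barrier, counted from the separated molecules, that is 1.7 kcal/mol higher, in electronic energy in the gas phase.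

That leaves the barriers themselves, in the same order of levels. Keeping the structures of the saddle point and of the minima on both sides as B3LYP-D3(BJ)/def2-SVP gave them, the barrier in electronic energy above the separated molecules in the gas phase is 20.2 kcal/mol at B3LYP-D3(BJ)/def2-SVP, 28.7 kcal/mol at B3LYP/def2-SVP, 24.8 kcal/mol at B3LYP-D3(BJ)/def2-TZVP, 21.6 kcal/mol at M06-2X/6-31G(d) and 21.9 kcal/mol at PBE0-D3(BJ)/def2-TZVP.

The last question concerns the two ends of the path, the separate molecules on the left and the ring product on the right. The calculation assigns the step a reaction energy that comes to -25.5 kcal/mol in electronic energy between the separate, relaxed molecules of the two sides at B3LYP-D3(BJ)/def2-SVP in the gas phase. Beside it stands a reaction energy that comes to -19.2 kcal/mol in electronic energy between the separate, relaxed molecules of the two sides at B3LYP/def2-SVP//B3LYP-D3(BJ)/def2-SVP in the gas phase. Next comes a reaction energy that comes to -19.5 kcal/mol in electronic energy between the separate, relaxed molecules of the two sides at B3LYP-D3(BJ)/def2-TZVP//B3LYP-D3(BJ)/def2-SVP in the gas phase. Then comes a reaction energy that comes to -32.6 kcal/mol in electronic energy between the separate, relaxed molecules of the two sides at M06-2X/6-31G(d)//B3LYP-D3(BJ)/def2-SVP in the gas phase. The last of the five levels assigns it a reaction energy that comes to -29.1 kcal/mol in electronic energy between the separate, relaxed molecules of the two sides at PBE0-D3(BJ)/def2-TZVP//B3LYP-D3(BJ)/def2-SVP in the gas phase.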